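`O=[S@@:2]1[O:3][CH2:7][CH:4]=[CH:1][C@H:8]1C1CCC1>>O=[S:2]=[O:3].C1CC(/[CH:8]=[CH:1]/[CH:4]=[CH2:7])C1`

`CC(=O)c1ccc([C@H:8]2[CH:1]=[CH:4][CH2:7][O:3][S@@:2]2=O)cc1>>CC(=O)c1ccc(/[CH:8]=[CH:1]/[CH:4]=[CH2:7])cc1.O=[S:2]=[O:3]`

Read from left to right, both reactions drawn here are of one class: each is a retro-hetero-Diels-Alder loss of sulfur dioxide from a sultine to a diene.

The single change between the two structures is the group on C8: the cyclobutyl member bears a cyclobutyl ring there, joined through one of its four carbons, and the 4-acetylphenyl member bears a benzene ring with an acetyl group at the position para to C8. Each molecule contains a ring of six atoms, running S2, O3, C7, C4, C1, C8 and back to S2. S2 is a ring sulfur that carries one further oxygen, doubly bonded, outside the ring; O3 links it to the methylene carbon C7; C4 and C1 share the ring's one carbon-carbon double bond; C8 is bound to S2 and C1 and holds one hydrogen besides the varied group. Two ring bonds break, C8-S2 and C7-O3, and no bond forms between atoms that were apart. C8-C1 rises to a double bond, C4-C7 rises to a double bond, C1-C4 drops to a single bond, and O3-S2 rises to a double bond. The varied group thus stands directly on a reacting atom, one that loses a bond. The products are sulfur dioxide, built from S2, O3 and the outer oxygen, and an open-chain diene whose four carbons run C8, C1, C4, C7, with the C8-C1 double bond drawn trans, the varied group at the C8 end and C7 as a terminal methylene.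

Gaps of 1.0 kcal/mol or less are left uncalled; the numbers compared are barriers at B3LYP-D3(BJ)/def2-SVP in the gas phase; both members' barriers are counted from the reactant at its lowest located minimum; both kinds of energy rest on the geometries computed at B3LYP-D3(BJ)/def2-SVP, and the harmonic frequencies are computed there too; for the free energies every molecule counts as an ideal gas at 1 atm and 298.15 K.

In electronic energy the barrier is 20.6 kcal/mol for the cyclobutyl member and 17.3 kcal/mol for the 4-acetylphenyl member; between the two lies a gap of 3.3 kcal/mol, the 4-acetylphenyl member being the lower.

In free energy one finds a barrier of 18.5 kcal/mol for the cyclobutyl member and of 15.3 kcal/mol for the 4-acetylphenyl member: the two lie 3.2 kcal/mol apart, and the 4-acetylphenyl member has the lower barrier.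

Between electronic energy and free energy the two barriers move by -2.1 kcal/mol (the cyclobutyl member) and -2.0 kcal/mol (the 4-acetylphenyl member); the gap between the two, counted as the 4-acetylphenyl member's barrier less the cyclobutyl member's, changes from -3.3 kcal/mol to -3.2 kcal/mol, by 0.1 kcal/mol.

For the 240 pairs counted in this class, which 221 reactions make up, barriers move by 2.0 kcal/mol in the median, gaps by 0.3 kcal/mol, each taken without its sign; in eight of ten pairs the gap moves by 0.6 kcal/mol at most; the order that is called in electronic energy, in 117 pairs, stands in free energy in 109, is turned round in none and is too close to call in 8; this pair is among those counted.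

Should a further pair of this class come up, carry the gap over from electronic energy to free energy unchanged and allow 0.6 kcal/mol, which covers eight cases of ten; against a gap's 0.3 kcal/mol, a barrier's own median move is 2.0 kcal/mol: twice as much or more; these numbers are on the change of the kind of energy alone, not on how true the harmonic treatment is.

With 0.1 kcal/mol, the move of this pair's gap lies within the allowance of 0.6 kcal/mol; the 4-acetylphenyl member has the lower barrier in electronic energy and in free energy alike: the order holds.

How often such an estimate holds was counted on some computed cases of the class; for further cases it may hold less often.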